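`CC(C)(CC#N)[C:7]#[CH:9].C[S:1][OH:5]`

Which bonds have to be made, and which broken, among C7, C9, S1, O5 and H5 in this reaction: `CC(C)(CC#N)[C:7]#[CH:9].C[S:1][OH:5]>>CC(C)(CC#N)/[CH:7]=[CH:9]/[S@@:1](C)=[O:5]`?

As drawn, from left to right, this step is a syn addition of a sulfenic acid to an alkyne over five centres, giving the vinyl sulfoxide.

Two bonds are new on the product side, C7-H5 and C9-S1, and one is gone, O5-H5. H5 passes from O5 to C7. C7-C9 is a triple bond on the left and a double bond on the right.

What are the two molecules on the left? `[CH:9]#[C:7]C(C)(C)CC#N` is a terminal alkyne: C9 is its end carbon and carries one hydrogen, and C7 is bonded to a carbon bearing two methyl groups and a cyanomethyl group. `C[S:1][OH:5]` is the sulfenic acid: S1 carries a methyl group and O5, and O5 carries H5.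

What stands on the right? `C[S@@:1](=[O:5])/[CH:9]=[CH:7]/C(C)(C)CC#N` is the vinyl sulfoxide. C9 carries S1 and one hydrogen, and C7 carries the former H5 and the carbon with the two methyl groups. S1 carries the methyl group, C9 and O5, which is drawn doubly bonded to sulfur and has no hydrogen.

How do the groups stand across the double bond? As drawn, S1 and H5 lie on the same side of C7-C9, and S1 is a stereocentre with its configuration drawn.

By reaction energy is meant the difference between the separate, relaxed molecules of the two sides; the comparison is of electronic energies in the gas phase; one set of geometries, optimised at B3LYP-D3(BJ)/def2-SVP, serves both levels. At M06-2X/def2-TZVP this step's reaction energy is -28.6 kcal/mol; at ωB97M-V/def2-TZVP it is -31.6 kcal/mol; that is a shift of -3.0 kcal/mol. In this class, with 339 steps counted, shifts run from -3.4 kcal/mol to -2.5 kcal/mol in eight cases of ten, with a median of -2.9 kcal/mol; this step, one of those counted, lies inside that span. Given a further step of the class, the estimate of the reaction energy at ωB97M-V/def2-TZVP is the value at M06-2X/def2-TZVP less 2.9 kcal/mol, give or take 0.5 kcal/mol, as far as that span reaches from the median; such a margin covers the move from one level to the other and says nothing of the error left at the second. This step by the rule: -28.6 kcal/mol less 2.9 kcal/mol comes to -31.5 kcal/mol; the calculation at ωB97M-V/def2-TZVP has -31.6 kcal/mol; the difference, 0.1 kcal/mol, is inside the margin; if the 2.9 kcal/mol is left out, the gap comes to 3.0 kcal/mol.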